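Given `C=[C:1]1C[CH:2]=[C:9](O)[O:8]1>>C=[C:1]1C[CH:2]1[C:9](O)=[O:8]`, what does it take to make C1-C2 and to break C1-O8, and what barrier belongs to that step?

In this step a carbon-carbon bond forms, a carbon-oxygen bond breaks, a carbon-oxygen single bond becomes a double bond and a carbon-carbon double bond becomes a single bond; the steps of its class, steps that start from one molecule, taken from a public data set and computed anew, all share this pattern of bonds between the same elements. Membership goes by the changing bonds and by which of them share an atom, not by what else the molecule bears; the largest member has 10 non-hydrogen atoms.

Start with the reactant. It is a five-membered ring of four carbons and one oxygen: C1, an unlabelled methylene carbon, C2, C9 and O8. C1 carries an exocyclic methylene group and is bonded to O8 and to the ring methylene. C2 bears one hydrogen, is bonded to the ring methylene and is joined to C9 by a double bond. C9 bears a hydroxyl group and is bonded to O8. C1-C2 forms between two atoms that both stand next to the ring methylene. C1-O8 breaks and the five-membered ring opens. C9-O8 rises to a double bond, and C9-C2 drops to a single bond. The product `C=[C:1]1C[CH:2]1[C:9](=[O:8])O` has a new three-membered ring of C1, C2 and the methylene carbon, and C2 now bears a carboxylic acid group, with C9 as its carbon and O8 as its carbonyl oxygen. At the saddle point, C1, C2, C9 and O8 form a ring of four atoms.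

Barriers from the minimum at the reactant end of the path, in electronic energy, in the gas phase, on geometries optimised at B3LYP-D3(BJ)/def2-SVP. From B3LYP/def2-SVP to B3LYP-D3(BJ)/def2-SVP this step's barrier goes from 58.1 kcal/mol to 57.8 kcal/mol: by -0.3 kcal/mol. Among the 82 steps of its class computed alike the median move is -0.6 kcal/mol; between -1.8 kcal/mol and -0.1 kcal/mol lie eight of ten: this step lies inside that span. The class's median move, -0.6 kcal/mol, is smaller than the allowance, so it is the allowance that counts; take the barrier at B3LYP/def2-SVP of a next step computed alike and add the median of its class; the barrier at B3LYP-D3(BJ)/def2-SVP should lie within 1.2 kcal/mol of that: eight of ten or more of the counted steps lay inside. With nothing added this step's barriers at B3LYP/def2-SVP and at B3LYP-D3(BJ)/def2-SVP lie 0.3 kcal/mol apart; once the median is added the distance is 0.3 kcal/mol (the sum: 57.5 kcal/mol): within the allowance. This step belongs to the 82 steps counted.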